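On seeing `C/[N:6]=[C:8](\N)[NH:4][C:1](=O)O` beside `[H]/[N:4]=[C:8](\N)[N:6](C)[C:1](=O)O`, the forecaster thought of a carboxyl carbon that changes its nitrogen inside one molecule. The drawn structures carry this reading. In the reactant C1 is bonded to N4, which also bears a hydrogen, while N6 bears the methyl group and is doubly bonded to C8. In the product C1 is bonded to N6, and N4 is the nitrogen drawn with the double bond to C8. C8 keeps its amino group on both sides. The bond C1-N6 forms and the bond N4-C1 breaks. N4-C8 rises to a double bond, and C8-N6 drops to a single bond. The reacting atoms N4, C8, N6 and C1 make a ring of four atoms at the transition state.

The forecaster reasoned that the lone pair on N6 would attack C1. It thought that the amino group on C8 would feed electron density into the framework and help this attack. The forecaster argued that closing so small a ring should be costly, because the angle at C8 would have to close and C1 would have to bend out of the plane of its own carboxyl group to reach both nitrogens. A barrier typical of four-centre acyl shifts was therefore expected. The forecaster reasoned that the bond made and the bond given up are of one kind, so that the energies of the two ends should lie close to each other. From this it inferred that the saddle point should be balanced, with C1 expected to sit between the nitrogens at two stretched partial bonds. The forming contact was expected to be marginally the shorter of the two. The transition state as a whole was guessed to be central.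

The geometry comes next. The optimised saddle point has a single imaginary frequency of 264i cm-1, and in it the new contact stands with C1-N6 at 1.65 Å at the transition state. For this contact, the forecast of 1.93 Å for C1-N6 came out 0.28 Å too long. At the other end of its journey the same contact is found with C1-N6 at 1.38 Å at the product end of the path. The bond that C1 gives up starts with N4-C1 at 1.38 Å at the reactant end of the path and appears in the four-membered ring with N4-C1 at 1.65 Å at the transition state. The forecast of 1.97 Å for N4-C1 came out 0.32 Å too long.

How much bonding remains at these distances is a question for the electronic structure. Throughout, bond orders are Wiberg bond orders in the IAO basis and charges are IAO charges, at B3LYP-D3(BJ)/def2-SVP. The analysis assigns a C1-N6 bond order of 0.63 at the transition state and an N4-C1 bond order of 0.65. The two bonds from C8 to the ring nitrogens show an N4-C8 bond order of 1.31 and a C8-N6 bond order of 1.34. Set against the end points, C1-N6 has made 55% of its change in bond order, and N4-C1 has made 43% of its change in bond order. Over the pair, the two forming and breaking bonds have made 49% of their change in bond order on average. As to the place of the saddle point on the path, the blind forecast that the transition state would be central holds: the saddle point is central.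

The height of the saddle point remains. By convention, barriers are counted from the minimum at the reactant end of the path; unless something else is named they are given in electronic energy, in the gas phase, at ωB97M-V/def2-TZVP//B3LYP-D3(BJ)/def2-SVP. The two minima are linked by a reaction energy of -4.5 kcal/mol in electronic energy between the minima at the two ends of the path at ωB97M-V/def2-TZVP//B3LYP-D3(BJ)/def2-SVP in the gas phase. At this level the two ends lie further apart in energy than the forecaster expected, with the product the lower. The migration of C1 across the ring of four atoms carries a barrier in electronic energy above the minimum at the reactant end of the path at ωB97M-V/def2-TZVP//B3LYP-D3(BJ)/def2-SVP in the gas phase that comes to 32.3 kcal/mol. Against this value, the blind forecast of 36.0 kcal/mol for the barrier in electronic energy above the minimum at the reactant end of the path at ωB97M-V/def2-TZVP//B3LYP-D3(BJ)/def2-SVP in the gas phase came out 3.7 kcal/mol too high.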